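Look at the reaction as drawn, `CC(C)[N:6](N)[O:7][CH:5](C)C>>CC(C)[N+:6](N)([O-:7])[CH:5](C)C`, and start with the groups at the reacting atoms: O7 carries an isopropyl group through its methine carbon C5, and N6, the neighbour of O7, carries an amino group and an isopropyl group of its own. In this step a carbon-nitrogen bond forms and a carbon-oxygen bond breaks; the steps of its class, steps that start from one molecule, taken from two public data sets and computed anew, all share this pattern of bonds between the same elements. Membership goes by the changing bonds and by which of them share an atom, not by what else the molecule bears; the largest member has 10 non-hydrogen atoms.

Now read this one step for yourself. What is the reactant? It is a single open-chain molecule with no formal charge on any atom, and at its centre stands the chain C5, O7, N6, joined by single bonds. How many bonds does each reacting atom have? N6 has three single bonds: to O7, to the amino nitrogen and to the carbon of its own isopropyl group. O7 has two, to N6 and to C5. C5 bears one hydrogen and two methyl groups, and its one remaining bond goes to O7.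

Which bonds change? C5-O7 breaks and C5-N6 forms. What is new in the product? C5 is now bonded to N6 in place of O7. N6 now bears four single bonds, two of them to isopropyl groups, and a formal positive charge. O7 now has N6 as its only neighbour and bears a formal negative charge.

The two barriers told here count from the minimum at the reactant end of the path; in this class one molecule passes through the saddle point; all at B3LYP-D3(BJ)/def2-SVP, geometries and harmonic frequencies too, as an ideal gas at 298.15 K and 1 atm. To the electronic barrier are added the changes in zero-point energy and thermal enthalpy and the entropy term, which is minus the temperature times the change in entropy. The electronic barrier of this step, 75.0 kcal/mol, becomes 73.8 kcal/mol in free energy: the correction amounts to -1.2 kcal/mol. Over 111 counted steps of the class: a median correction of -1.6 kcal/mol, -2.4 kcal/mol to -0.5 kcal/mol for four in five; this step's correction lies inside that range. An estimate for a further step of the class: its electronic barrier with 1.6 kcal/mol taken off, give or take 1.1 kcal/mol; at least four counted steps in five bear that out. On this step the rule predicts 73.4 kcal/mol, the calculation finds 73.8 kcal/mol, 0.4 kcal/mol away, inside the margin.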